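`COC(=O)C[N+:2](=[CH2:7])[O-:5].CO[C:3]#[CH:9]>>COC(=O)C[N:2]1[CH2:7][CH:9]=[C:3](OC)[O:5]1`

`CC[N+:2](=[CH2:7])[O-:5].CO[C:3]#[CH:9]>>CC[N:2]1[CH2:7][CH:9]=[C:3](OC)[O:5]1`

Read from left to right, both reactions drawn here are of one class: each is a 1,3-dipolar cycloaddition of a nitrone to an alkyne.

Both reactions share the same alkyne, whose triple bond joins C3, which carries a methoxy group, to C9, which carries a hydrogen. Both also share the same nitrone core: a methylene carbon, C7, is double-bonded to a positively charged N2, which also holds a negatively charged oxygen, O5. Two bonds form in each reaction, C7-C9 and O5-C3. C7-N2 drops to a single bond and C9-C3 drops to a double bond, while no pair of bonded atoms comes apart in the drawing. The one group that differs stands on N2. In the (methoxycarbonyl)methyl member, N2 carries a methylene carbon bonded to the carbonyl carbon of a methyl ester; in the ethyl member, N2 carries an ethyl group. N2 forms no new bond, but it is bonded directly to C7 and O5, the two nitrone atoms that do. Each product is an uncharged five-membered ring running N2, C7, C9, C3, O5 and back to N2, with the methoxy group on C3 and the group of its member on N2.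

Every barrier below is an electronic energy at B3LYP-D3(BJ)/def2-SVP; gaps of 1.0 kcal/mol or less are left uncalled; the energies in both media rest on the geometries optimised in the gas phase; both members' barriers are counted from the separated molecules.

The (methoxycarbonyl)methyl member comes to a barrier of 2.5 kcal/mol in the gas phase, the ethyl member to one of 5.9 kcal/mol; the (methoxycarbonyl)methyl member's is the lower by 3.4 kcal/mol.

The (methoxycarbonyl)methyl member's barrier stands at 7.8 kcal/mol and the ethyl member's at 10.4 kcal/mol in a conductor-like polarizable continuum model of acetonitrile; the gap is 2.6 kcal/mol, and the lower barrier is the (methoxycarbonyl)methyl member's.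

With the change of medium the (methoxycarbonyl)methyl member's barrier moves by +5.3 kcal/mol and the ethyl member's by +4.5 kcal/mol; the gap, the ethyl member's barrier less the (methoxycarbonyl)methyl member's, goes from +3.4 kcal/mol to +2.6 kcal/mol: a move of 0.8 kcal/mol.

Across 334 counted pairs of 339 reactions in this class, a single barrier moves by a median of 4.0 kcal/mol, the gap of a pair by a median of 0.4 kcal/mol, signs left aside; eight of ten gaps stay within 0.8 kcal/mol; among the 224 pairs with a called gap in the gas phase the order is the same in the conductor-like model of acetonitrile for 197, the other way round for 1 and too close to call for 26; this pair is among those counted.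

Where a further pair of the class comes in, the gap in the conductor-like model of acetonitrile is usually found within 0.8 kcal/mol of the gap in the gas phase; a barrier by itself moves by 4.0 kcal/mol in the median, at least twice as far as a gap (0.4 kcal/mol); these numbers leave aside how near the continuum model comes to the truth.

Worked on this pair: a move of 0.8 kcal/mol, within the allowance of 0.8 kcal/mol; the order of the two holds, with the (methoxycarbonyl)methyl member the lower in the gas phase as in the conductor-like model of acetonitrile.

How often such an estimate holds was counted on some computed cases of the class; for further cases it may hold less often.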